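The question is how high the barrier of `C1(C=CC(=O)N1[CH:2][c:3]1c2ccccc2[nH]c1)=O.[CH2:6]=[CH:9]C#N>>N1([C@H:2]([CH2:6][CH:9]C#N)[c:3]2c3c(cccc3)[nH]c2)C(=O)C=CC1=O` stands and how long C2-C6 measures at the saddle point. The forecaster thought that the radical at C2 should be strongly stabilized, with its spin spread through C3 into the indole ring. The imide nitrogen on C2 was thought to add some further stabilization. The forecaster concluded that such a radical would have only a small driving force to add. The new radical at C9 next to the cyano group was expected to gain moderate stabilization, so the forecaster judged the step moderately exothermic. Polar effects should help: the forecaster pictured a fairly nucleophilic radical and an electron-poor alkene, with a charge transfer that should lower the barrier. Attack at the terminal carbon C6 should help as well. Stacking and other weak contacts between the bound planar partners should be partly given up at the transition state, which should raise the barrier. The forecaster reasoned that a stabilized radical and a small exothermicity should give a transition state somewhat later than that of a reactive alkyl radical, with a forming bond that should remain long.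

As drawn, the step is an addition of a carbon radical to an alkene bearing an acceptor group. As drawn, C6 and C9 share a double bond in the acrylonitrile; in the product C2-C6 forms and C6-C9 drops to a single bond. The neural network potential OrbMol v2 gave both geometries and energies. The zero is the complex of both partners, in gas-phase electronic energy.

The calculation finds a barrier of 12.1 kcal/mol. The blind guess of 13.0 kcal/mol for the barrier came out 0.9 kcal/mol too high. This step carries a reaction energy of -11.6 kcal/mol between the path's two minima. Only one starting conformer and arrangement of the partners was followed.

Now the bond lengths. The alkene unit has C6-C9 of length 1.33 Å in the path's first minimum, C6-C9 measuring 1.37 Å at the transition state and C6-C9 measuring 1.49 Å at the product end of the path. The bond between C2 and the ring carbon C3 shows C2-C3 of length 1.39 Å at the reactant end of the path, C2-C3 measuring 1.43 Å at the saddle and C2-C3 measuring 1.50 Å at the end of the path. The new bond has C2-C6 of length 1.55 Å at the product end of the path and C2-C6 measuring 2.17 Å in the transition state. The guess of 2.23 Å for C2-C6 ended up 0.06 Å too long. The potential stands in for ωB97M-V in def2-TZVPD.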